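How do the bonds change when this boron adduct reacts, and what barrier does the step have?

Read the groups on the reacting atoms from the drawing: `CCCC[N+:5]([B-:3](F)(F)[CH2:7][CH:4]=[CH2:1])=[CH2:6]>>CCCC[N:5]([B:3](F)F)[CH2:6][CH2:1][CH:4]=[CH2:7]`. As drawn, from left to right, this step is a transfer of the allyl group from boron to the imine carbon within the adduct of an allylborane with an imine, over a ring of six, giving an aminoborane.

In the reactant, boron B3 carries two fluorines, the nitrogen N5 and the methylene carbon C7, and it bears the formal negative charge. N5 bears the formal positive charge and a butyl chain, and it has a double bond to the methylene carbon C6. From C7 the allyl group runs through the methine carbon C4 to the terminal methylene carbon C1, with a double bond between C4 and C1. The new bond is C1-C6, and C7-B3 breaks. In the same step, C4-C7 rises to a double bond, while C1-C4 and N5-C6 each drop to a single bond. The product carries no formal charges. Its nitrogen N5 holds the butyl chain, B3 and C6. From C6 a chain of four carbons runs through C1 and C4 to a terminal double bond at C7, and B3 has three neighbours: two fluorines and N5.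

A solvent model enters by single points alone, on the geometries optimised in the gas phase; barriers are told in electronic energy, at B3LYP-D3(BJ)/def2-SVP; a barrier is counted from the reactant at its lowest located minimum. The path computed for this step runs through the boat saddle point. This step's barrier stands at 11.3 kcal/mol in the gas phase and at 12.8 kcal/mol in a conductor-like polarizable continuum model of toluene; the shift with the change of medium is +1.5 kcal/mol. Looking at all 81 counted steps of this class, eight of ten shifts lie from +0.5 kcal/mol to +1.8 kcal/mol, around a median of +1.2 kcal/mol; this step belongs to those counted and lies within that span. When a further step of the class is taken up, its barrier in the gas phase plus 1.2 kcal/mol stands for the one in the conductor-like model of toluene, the margin being 0.7 kcal/mol, the farthest that the span runs from its median; the margin is on the shift alone, not on how true the continuum model is; with 0.7 kcal/mol of margin on 1.2 kcal/mol, eight cases of ten share the sign of the shift, while its size runs from +0.5 kcal/mol to +1.8 kcal/mol. On the present step 11.3 kcal/mol plus 1.2 kcal/mol comes out at 12.5 kcal/mol; the barrier computed in the conductor-like model of toluene is 12.8 kcal/mol; the two lie 0.3 kcal/mol apart, inside the margin; with nothing added the gap would be 1.5 kcal/mol.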